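Start with what sits where in `N#CC[N:1]=[N+:3]=[N-:5].CN(C)/[CH:8]=[CH:7]/C#N>>CN(C)[C@H:8]1[N:5]=[N:3][N:1](CC#N)[C@@H:7]1C#N`. N1 of the azide carries the cyanomethyl group, N5 is its free end, and N3 stands between them. C8 of the alkene carries the dimethylamino group and a hydrogen, while C7 carries the cyano group and a hydrogen. The new bonds are N1-C7 and N5-C8, and the drawn product has a five-membered ring of C8, N5, N3, N1 and C7.

The step drawn here, read from left to right, is a 1,3-dipolar cycloaddition of an azide to an alkene.

Now the forecast from the structures alone. The forecaster reasoned that the dimethylamino group would activate the double bond and that the cyano group on C7 would partly cancel this. It expected a barrier with that activation only partly felt. The forecaster expected the step to release energy because two pi bonds would be traded for two sigma bonds. It expected a release somewhat short of a plain alkene's because the product would give up the conjugation between the amino group, the double bond and the cyano group.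

Convention for these notes: unless the sentence names something else, read every energy as electronic energy at ωB97M-V/def2-TZVP on geometries from B3LYP-D3(BJ)/def2-SVP in the gas phase and every barrier as measured from the separated molecules. For the saddle point the calculation finds a 25.5 kcal/mol barrier at ωB97M-V/def2-TZVP//B3LYP-D3(BJ)/def2-SVP in the gas phase, in electronic energy, above the separated molecules. On the height of this climb, the blind forecast of 19.0 kcal/mol for the barrier in electronic energy above the separated molecules at ωB97M-V/def2-TZVP//B3LYP-D3(BJ)/def2-SVP in the gas phase lies 6.5 kcal/mol under the calculated value.

Next, the same saddle point in other kinds of energy. With zero-point energy it has a 26.2 kcal/mol barrier at ωB97M-V/def2-TZVP//B3LYP-D3(BJ)/def2-SVP in the gas phase, in electronic energy with zero-point energy, above the separated molecules. Enthalpy brings a 25.6 kcal/mol barrier at ωB97M-V/def2-TZVP//B3LYP-D3(BJ)/def2-SVP in the gas phase, in enthalpy, above the separated molecules. The next quantity is the one that enters a rate constant: the gap between the saddle point and the starting molecules at a chosen temperature and standard state. Here that climb comes out as a 39.3 kcal/mol barrier at ωB97M-V/def2-TZVP//B3LYP-D3(BJ)/def2-SVP in the gas phase, in free energy (harmonic, 1 atm), above the separated molecules. Treating the low modes after Grimme gives a 40.0 kcal/mol barrier at ωB97M-V/def2-TZVP//B3LYP-D3(BJ)/def2-SVP in the gas phase, in free energy (low modes after Grimme, 1 atm), above the separated molecules. A change of standard state brings a 37.4 kcal/mol barrier at ωB97M-V/def2-TZVP//B3LYP-D3(BJ)/def2-SVP in the gas phase, in free energy (harmonic, 1 M), above the separated molecules. Both treatments at once give a 38.1 kcal/mol barrier at ωB97M-V/def2-TZVP//B3LYP-D3(BJ)/def2-SVP in the gas phase, in free energy (low modes after Grimme, 1 M), above the separated molecules.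

So far every count has started from the separated molecules. The other starting point is the complex, the minimum at the reactant end of the path. From there the saddle point stands at a 33.4 kcal/mol barrier at ωB97M-V/def2-TZVP//B3LYP-D3(BJ)/def2-SVP in the gas phase, in electronic energy, above the complex of the two partners. Its free-energy counterpart is a 37.2 kcal/mol barrier at ωB97M-V/def2-TZVP//B3LYP-D3(BJ)/def2-SVP in the gas phase, in free energy (harmonic, 1 atm), above the complex of the two partners. The gap between the two zeros can also be read at the geometry level.

Counted from the complex of the two partners the barrier in electronic energy at B3LYP-D3(BJ)/def2-SVP in the gas phase is 11.3 kcal/mol higher than counted from the separated molecules. One caution: in a basis of this size each partner borrows the other's basis functions once the two are close, which lowers the complex and the transition state by a few kcal/mol against the separated molecules (basis-set superposition).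

Last, where the step leads: the path ends at `CN(C)[C@H]1N=NN(CC#N)[C@@H]1C#N`.

The step has a reaction energy of -20.8 kcal/mol at ωB97M-V/def2-TZVP//B3LYP-D3(BJ)/def2-SVP in the gas phase, in electronic energy, between the separate, relaxed molecules of the two sides. The blind forecast of -28.0 kcal/mol for the reaction energy in electronic energy between the separate, relaxed molecules of the two sides at ωB97M-V/def2-TZVP//B3LYP-D3(BJ)/def2-SVP in the gas phase lies 7.2 kcal/mol under the calculated value. The path has a reaction energy of -12.9 kcal/mol at ωB97M-V/def2-TZVP//B3LYP-D3(BJ)/def2-SVP in the gas phase, in electronic energy, between the minima at the two ends of the path. The geometry level has a reaction energy of -4.2 kcal/mol at B3LYP-D3(BJ)/def2-SVP in the gas phase, in electronic energy, between the minima at the two ends of the path.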